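The reactant `CC(=O)N(C)[C@H:8]1[CH2:1][O:3][C:9]1=O` is a lactone with a four-membered ring. Its ring atoms are C8, C1, O3 and C9, joined in that order. C9 carries the exocyclic carbonyl oxygen and is bound to O3. C1 is a methylene end, also bound to O3. C8 bears one hydrogen and the amide nitrogen, and that nitrogen carries a methyl group and an acetyl group. The products are the ketene `CC(=O)N(C)[CH:8]=[C:9]=O` and formaldehyde, `[CH2:1]=[O:3]`. So C8-C1 breaks and O3-C9 breaks, while C8-C9 rises to a double bond and C1-O3 rises to a double bond. The nitrogen and its two groups stay as drawn on both sides.

What should one expect from these structures alone? The forecaster reasoned that a concerted four-centre breakup is forbidden in its suprafacial form. It concluded that the two ring bonds would not break in step. O3-C9 should stretch first and C8-C1 should stay largely intact. Only then should C8-C1 lengthen and release formaldehyde. The forecaster argued that C9 could accept cumulene character and that O3 could take negative charge. The fragmentation should be strongly uphill in electronic energy, so the transition state should sit late and resemble the products. The forecaster judged the barrier from the forbidden character, the uphill cost and the help of the nitrogen on C8. The forecaster reasoned that the two cleavages would lie apart along the path, so the path should run in two stages.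

What has to be known to check all this? Two conventions come before any number. Energies are given in electronic energy at B3LYP-D3(BJ)/def2-SVP in the gas phase, unless something else is named, and a barrier is counted from the minimum at the reactant end of the path. Charges are IAO charges and bond orders are Wiberg bond orders in the IAO basis.

Where do C8-C1 and O3-C9 stand near the reactant end of the path, and what is the energy there? 2% into the stretch of the path in which the bonds change, the electronic energy at B3LYP-D3(BJ)/def2-SVP in the gas phase stands at 13.0 kcal/mol above the minimum at the reactant end of the path; C8-C1 is 1.63 Å long (bond order 0.91), O3-C9 is 1.38 Å long (1.00).

How high is the summit of the path? The calculation gives a barrier of 49.5 kcal/mol in electronic energy above the minimum at the reactant end of the path at B3LYP-D3(BJ)/def2-SVP in the gas phase. Beside it stands a barrier of 57.2 kcal/mol in electronic energy above the minimum at the reactant end of the path at ωB97M-V/def2-TZVP//B3LYP-D3(BJ)/def2-SVP in the gas phase. The blind forecast of 48.0 kcal/mol for the barrier in electronic energy above the minimum at the reactant end of the path at B3LYP-D3(BJ)/def2-SVP in the gas phase lies 1.5 kcal/mol under the calculated value and counts as a hit.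

A height alone leaves open where the summit lies, so the next thing to ask is its place on the path. The transition state lies at 71% of the stretch of the path in which the bonds change. The blind forecast that the transition state would be late holds: judged by how far the bond changes have come, the transition state is late.

What do the two ring bonds look like on the product side of the transition state? 75% into the stretch of the path in which the bonds change, the electronic energy at B3LYP-D3(BJ)/def2-SVP in the gas phase stands at 49.1 kcal/mol above the minimum at the reactant end of the path; C8-C1 is 2.61 Å long (bond order 0.15), O3-C9 is 1.84 Å long (0.37).

Do the two bonds change together, or one after the other? For that, each bond needs its own midpoint on the path. C8-C1 is half changed at 49% of the stretch of the path in which the bonds change, and O3-C9 is half changed at 68% of that stretch. One more look at the saddle point helps here. At the transition state, O3-C9 is less advanced than C8-C1. On the sequence, the blind forecast that O3-C9 would change before C8-C1 along the path has the numbers leaning against it: they put C8-C1 ahead, though not by enough on every measure for a firm call.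

One question remains: how many stages does the path have? The forecast that the path would run in two stages does not hold: along the path the bonds change in one stage.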